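I start with what is drawn. The reactant is `[H]/N=[C:6](\[CH:2]=C)[CH2:1][C:3](=O)CN`. C6 is the imine carbon. It carries the nitrogen with its hydrogen, the vinyl carbon C2 and the methylene C1. C1 is bonded to C3, the ketone carbon, and C3 also bears the aminomethyl group. C2 is the inner carbon of the vinyl group.

Now the products, `N=[C:6]=[CH2:1]` and `C=[CH:2][C:3](=O)CN`. I compare them with the reactant. C3-C2 forms. C1-C3 breaks. C6-C2 breaks. C1-C6 rises to a double bond. So the acyl group leaves the methylene and ends up on the vinyl carbon, and the molecule falls into two fragments. The reacting atoms C1, C6, C2 and C3 form a ring of four atoms at the transition state.

What would one expect from the structures alone? The forecaster reasoned that a four-membered cyclic transition structure should give poor orbital overlap, so the barrier should be high. The forecaster thought that the imine nitrogen and the ketone oxygen would help somewhat. On the sequence, the forecaster pictured the acyl carbon sliding toward C2, so that C3-C2 would be developed before C6-C2 lets go. It reasoned that C6-C2 would rupture only once the acyl group had arrived. The forecaster concluded that the path would look like two stages through one saddle. The forecaster expected a late transition state, with the new linkage mostly made there.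

Now I walk the path. I fix my conventions: unless something else is named, an energy here is an electronic energy at B3LYP-D3(BJ)/def2-SVP in the gas phase, and a barrier is counted from the minimum at the reactant end of the path. Also, bond orders are Wiberg bond orders in the IAO basis.

I look at the start of the stretch, at the three bonds of the ring that are made or lost. In the calculation, at 1% of the stretch of the path in which the bonds change the electronic energy at B3LYP-D3(BJ)/def2-SVP in the gas phase is 19.7 kcal/mol above the minimum at the reactant end of the path, with C3-C2 at 2.35 Å (bond order 0.05), C1-C3 at 1.53 Å (0.94), C6-C2 at 1.53 Å (0.97).

Where is the top? The transition state lies at 50% of the stretch of the path in which the bonds change. As to its position, the blind forecast that the transition state would be late does not hold: judged by how far the bond changes have come, the transition state is central.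

How high is it? The path's summit gives a barrier in electronic energy above the minimum at the reactant end of the path at B3LYP-D3(BJ)/def2-SVP in the gas phase that comes to 86.7 kcal/mol. A second level on the same geometry yields a barrier in electronic energy above the minimum at the reactant end of the path at ωB97M-V/def2-TZVP//B3LYP-D3(BJ)/def2-SVP in the gas phase that comes to 89.2 kcal/mol. On the height: the blind forecast of 55.0 kcal/mol for the barrier in electronic energy above the minimum at the reactant end of the path at B3LYP-D3(BJ)/def2-SVP in the gas phase came out 31.7 kcal/mol too low.

Next I want the sequence of the bonds. I take each bond by the place of its own midpoint. C6-C2 reaches half of its change at 38% of the stretch of the path in which the bonds change. C3-C2 reaches half of its change at 41% of that stretch. C1-C3 reaches half of its change at 68% of that stretch. For the pair at the vinyl carbon, the blind forecast that C3-C2 would change before C6-C2 along the path does not hold: along the path C6-C2 and C3-C2 change together. The bond from the methylene to the ketone carbon is the remaining one, and along the path C1-C3 lags behind C3-C2. Likewise, along the path C6-C2 changes before C1-C3.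

What about the shape of the whole path? The blind forecast that the path would run in two stages does not hold: the path has a single stage.

I go past the summit and look at the ring again, above all at the link between methylene and ketone carbon. The computed path shows that at 74% of the stretch of the path in which the bonds change the electronic energy at B3LYP-D3(BJ)/def2-SVP in the gas phase is 68.1 kcal/mol above the minimum at the reactant end of the path, with C3-C2 at 1.55 Å (bond order 0.94), C1-C3 at 1.90 Å (0.39), C6-C2 at 2.46 Å (0.03).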